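`C[Si](C)(C)C[C:1](=[CH2:4])[CH2:2][O:5][C:9](C)=[S:7]`

Next to the reacting atoms the structures carry two groups: C1, the central carbon of the allyl unit, bears a trimethylsilylmethyl group, and C9, the carbon between O5 and S7, bears a methyl group, in the step drawn as `C[Si](C)(C)C[C:1](=[CH2:4])[CH2:2][O:5][C:9](C)=[S:7]>>C[Si](C)(C)C[C:1]([CH2:4][S:7][C:9](C)=[O:5])=[CH2:2]`. The step drawn here, read from left to right, is a concerted [3,3] rearrangement of an O-allylic thiono compound to the S-allylic thiolo compound. The reactant `[CH2:4]=[C:1]([CH2:2][O:5][C:9](C)=[S:7])C[Si](C)(C)C` has a terminal methylene, C4, double-bonded to C1, and a second methylene, C2, single-bonded to C1 and to O5. O5 is in turn single-bonded to C9, and C9 is double-bonded to S7, so the atoms C4, C1, C2, O5, C9 and S7 form an open chain with a carbon-carbon double bond at one end and a carbon-sulfur double bond at the other. In the product `[CH2:2]=[C:1]([CH2:4][S:7][C:9](C)=[O:5])C[Si](C)(C)C`, S7-C4 forms and O5-C2 breaks; C1-C4 drops to a single bond, C2-C1 rises to a double bond, S7-C9 drops to a single bond, and C9-O5 rises to a double bond. C4 now bears S7, and C2 is the terminal methylene. At the saddle point the reacting atoms form a ring of six atoms, a chair. On geometries from B3LYP-D3(BJ)/def2-SVP throughout: electronic energies in the gas phase, with barriers from the reactant at its lowest located minimum. At B3LYP-D3(BJ)/def2-SVP this step's barrier is 28.5 kcal/mol, at B3LYP-D3(BJ)/def2-TZVP 28.3 kcal/mol: a move by -0.2 kcal/mol. Its class, 201 steps computed alike, has a median of -1.4 kcal/mol for that change, with eight of ten from -2.1 kcal/mol to -0.8 kcal/mol: this step lies over the upper end of that span. For a next step of this class computed alike, add the class's median to its barrier at B3LYP-D3(BJ)/def2-SVP and allow 0.7 kcal/mol either way for the barrier at B3LYP-D3(BJ)/def2-TZVP: it held in eight of ten or more of these steps. For this step the sum of 28.5 kcal/mol and the median is 27.1 kcal/mol; the barrier at B3LYP-D3(BJ)/def2-TZVP is 28.3 kcal/mol, 1.2 kcal/mol away, outside the allowance; without the median the distance is 0.2 kcal/mol; on this step the median added makes the miss larger, not smaller. This step is one of the 201 steps counted. B3LYP-D3(BJ)/def2-TZVP puts this step's barrier too low: on the same geometries ωB97M-V/def2-TZVP gives 35.5 kcal/mol.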